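The bonds at stake are all in `CC(C)C[C@H:1]1[CH2:7][C:9](=O)[CH2:4]1>>CC(C)C[CH:1]=[CH2:4].O=[C:9]=[CH2:7]`: C7-C1 breaks and C4-C9 breaks, while C7-C9 rises to a double bond and C1-C4 rises to a double bond. The left side is `CC(C)C[CH:1]1[CH2:7][C:9](=O)[CH2:4]1`, a ketone with a ring of four atoms, in the drawn sequence C1, C7, C9, C4. C9 carries the carbonyl oxygen, C7 and C4 are the methylene carbons on either side of it, and C1 carries a hydrogen and the isobutyl group. Every bond of that ring is touched. The right side holds `[CH2:4]=[CH:1]CC(C)C`, which carries C1, C4 and the isobutyl group on C1, and `[CH2:7]=[C:9]=O`, which carries C7, C9 and the oxygen on C9.

The step drawn here, read from left to right, is a [2+2] cycloreversion of a cyclobutanone to a ketene and an alkene.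

The saddle point and the minima on both sides were optimised at B3LYP-D3(BJ)/def2-SVP in the gas phase, and every other level named below is a single point on those geometries. A barrier in a paper always comes with a level attached, and anyone planning around one wants to see how far the number differs from level to level. What does each other level do to the barrier of this one saddle point, and in which direction? How high is the barrier at each level? And what lies between the two sides of the step?

For the numbers below, energies are given in electronic energy at B3LYP-D3(BJ)/def2-SVP in the gas phase, unless something else is named, and a barrier is counted from the reactant at its lowest located minimum.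

Take the shifts to begin with. Staying on the same basis set, going from B3LYP-D3(BJ)/def2-SVP to B3LYP/def2-SVP//B3LYP-D3(BJ)/def2-SVP, in electronic energy in the gas phase, raises the barrier, counted from the reactant at its lowest located minimum, by 1.3 kcal/mol. Still on that basis set, with another functional, going from B3LYP-D3(BJ)/def2-SVP to ωB97X-D/def2-SVP//B3LYP-D3(BJ)/def2-SVP, in electronic energy in the gas phase, raises the barrier, counted from the reactant at its lowest located minimum, by 9.1 kcal/mol. The remaining level brings another functional and another basis set, and going from B3LYP-D3(BJ)/def2-SVP to M06-2X/def2-TZVP//B3LYP-D3(BJ)/def2-SVP, in electronic energy in the gas phase, raises the barrier, counted from the reactant at its lowest located minimum, by 3.3 kcal/mol.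

Now the barriers themselves. The step has a 45.6 kcal/mol barrier in electronic energy above the reactant at its lowest located minimum at B3LYP-D3(BJ)/def2-SVP in the gas phase. Next in the same order comes a 46.9 kcal/mol barrier in electronic energy above the reactant at its lowest located minimum at B3LYP/def2-SVP//B3LYP-D3(BJ)/def2-SVP in the gas phase. Then stands a 54.7 kcal/mol barrier in electronic energy above the reactant at its lowest located minimum at ωB97X-D/def2-SVP//B3LYP-D3(BJ)/def2-SVP in the gas phase. The order closes with a 48.9 kcal/mol barrier in electronic energy above the reactant at its lowest located minimum at M06-2X/def2-TZVP//B3LYP-D3(BJ)/def2-SVP in the gas phase.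

That leaves the two ends of the step, the four-membered ketone on one side and the two open molecules on the other. Between them the calculation places a reaction energy of 26.6 kcal/mol in electronic energy between the separate, relaxed molecules of the two sides at B3LYP-D3(BJ)/def2-SVP in the gas phase. Next comes a reaction energy of 21.9 kcal/mol in electronic energy between the separate, relaxed molecules of the two sides at B3LYP/def2-SVP//B3LYP-D3(BJ)/def2-SVP in the gas phase. Then stands a reaction energy of 33.3 kcal/mol in electronic energy between the separate, relaxed molecules of the two sides at ωB97X-D/def2-SVP//B3LYP-D3(BJ)/def2-SVP in the gas phase. The order closes with a reaction energy of 24.2 kcal/mol in electronic energy between the separate, relaxed molecules of the two sides at M06-2X/def2-TZVP//B3LYP-D3(BJ)/def2-SVP in the gas phase.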